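What the forecaster could see was the drawn reaction, the two bonds that change, the level and the medium. What it could not see was any number from the calculation: no energy, no length, no charge. The reaction as drawn is `[H]/N=C(/N)[C:1](=C)/[N+:3](O)=[C-:6]/[H]>>[H]/N=C(/N)[C:1](=C)/[CH:6]=[N:3]/O`.

Read it the way any scheme is read, one atom at a time. On the left, C1 carries a methylene end and a carbon bearing an amino group and an imine nitrogen, and its third link goes to N3. N3 has a hydroxyl group and a formal positive charge, and it is double-bonded to C6, which has one hydrogen and a formal negative charge. On the right, C1 keeps its methylene end and that same carbon, but its third link now goes to C6. C6 is double-bonded to N3, which still holds the hydroxyl group. C1-C6 forms and C1-N3 breaks. N3 and C6 stay joined on both sides of the arrow, and the product carries neither formal charge. So C1 moves one atom along, from the nitrogen to the carbon next door. The amino group, the imine nitrogen and the methylene end look the same on both sides.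

From these structures, the forecaster reasoned that the charged reactant would sit high in energy. It reasoned that the neutral product, with its proper carbon-nitrogen double bond, should release a great deal of energy. The forecaster expected C1 to travel easily because its pi system could reach both N3 and C6 in the transition state. The forecaster thought that the group on C1 would help by enriching that pi system, but this premise is mistaken: the group is an amidine joined through its carbon, which withdraws electron density. The forecaster argued that the hydroxyl on N3 and the lone pair on C6 would assist C1 in leaving the positive nitrogen. Even so, the forecaster judged that bridging the two atoms would cost energy. With so much energy to release, the transition state should come early. C1-N3 should be only modestly stretched there, and C1-C6 should still be long. C1 should sit over N3 and C6 and should not yet belong to C6.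

Now the calculation. What follows is electronic energy at ωB97M-V/def2-TZVP on geometries from B3LYP-D3(BJ)/def2-SVP in the gas phase wherever nothing else is named, with each barrier counted from the minimum at the reactant end of the path. How high is the climb? Here, with the saddle point and the minima on both sides kept as optimised at B3LYP-D3(BJ)/def2-SVP, the barrier in electronic energy above the minimum at the reactant end of the path in the gas phase comes to 40.5 kcal/mol at B3LYP-D3(BJ)/def2-SVP, 39.5 kcal/mol at M06-2X/def2-TZVP and 40.3 kcal/mol at ωB97M-V/def2-TZVP. The blind forecast of 30.0 kcal/mol for the barrier in electronic energy above the minimum at the reactant end of the path at ωB97M-V/def2-TZVP//B3LYP-D3(BJ)/def2-SVP in the gas phase lies 10.3 kcal/mol under the calculated value. What does the step pay back across its whole length? The calculation shows a reaction energy of -48.3 kcal/mol in electronic energy between the minima at the two ends of the path at ωB97M-V/def2-TZVP//B3LYP-D3(BJ)/def2-SVP in the gas phase.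

Next come the two bonds themselves. The path opens with C1-N3 measuring 1.44 Å at the reactant end of the path and closes with C1-C6 measuring 1.47 Å at the product end of the path. The optimised structure at the top of the barrier has C1-C6 measuring 1.82 Å at the transition state. The forecast of 1.95 Å for C1-C6 is 0.13 Å longer than the calculated value and counts as a hit. The bond on its way out comes in with C1-N3 measuring 1.60 Å. The forecast of 1.80 Å for C1-N3 is 0.20 Å longer than the calculated value.

What motion carries the molecule over the top? The transition state has a single imaginary frequency of 552i cm-1, and the path runs in one stage. Of the stretching of the two forming and breaking bonds in the imaginary mode, C1-C6 makes up 76%.

The electrons come next, starting with the terms. The charges are IAO charges and the bond orders are of Wiberg's kind, in the IAO basis, at B3LYP-D3(BJ)/def2-SVP. The three reacting atoms start with -0.25 e on C6 at the reactant end of the path, 0.12 e on N3 and 0.07 e on C1. The same three atoms then carry -0.14 e on C6 at the transition state, -0.01 e on N3 and 0.08 e on C1. For the bonds, the calculation has a bond order of 0.47 for C1-C6 and a bond order of 0.70 for C1-N3. C1-C6 has made 43% of its change in bond order, and C1-N3 has made 28% of its change in bond order. The two forming and breaking bonds have made 36% of their change in bond order on average, with a synchronicity of 0.80 at the transition state. On where the top of the barrier stands along the path, the blind forecast that the transition state would be early holds: the transition state is early.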